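`Br[C:2]([CH:7]=[C:9]=[O:6])=[O:10].FC(F)(F)[CH:1]=[O:8]`

Two bonds have to be made in this step, O10-C1 and C9-O8, and as drawn none has to be broken. The partners are `Br[C:2]([CH:7]=[C:9]=[O:6])=[O:10]`, in which C9 carries O6 and is joined through C7 to C2, the carbon that bears bromine and O10, and `FC(F)(F)[CH:1]=[O:8]`, whose aldehyde carbon C1 bears the trifluoromethyl group. In the product `FC(F)(F)[C@H:1]1[O:10][C:2](Br)=[CH:7][C:9](=[O:6])[O:8]1` the atoms C1, O10, C2, C7, C9 and O8 make up a six-membered ring. The drawn structures show what goes along with this. C2-C7 rises to a double bond. O10-C2 drops to a single bond, C7-C9 drops to a single bond, and C1-O8 drops to a single bond. O6 stays outside the ring as a carbonyl oxygen on C9.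

The saddle point and the minima on both sides of it were optimised at B3LYP-D3(BJ)/def2-SVP in the gas phase; the other levels discussed below are single points on those structures. How high is the barrier to this ring closure, and how far does the answer depend on the level at which it is asked? A convention comes before any energy: barriers are counted from the separated molecules; unless something else is named they are given in electronic energy, in the gas phase, at B3LYP-D3(BJ)/def2-SVP.

For the geometry's own level, the calculation finds a barrier in electronic energy above the separated molecules at B3LYP-D3(BJ)/def2-SVP in the gas phase that comes to 1.1 kcal/mol. The step comes with a reaction energy of -22.2 kcal/mol in electronic energy between the separate, relaxed molecules of the two sides at B3LYP-D3(BJ)/def2-SVP in the gas phase.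

What does the same functional give once its dispersion term is left out? The single points yield a barrier in electronic energy above the separated molecules at B3LYP/def2-SVP//B3LYP-D3(BJ)/def2-SVP in the gas phase that comes to 6.5 kcal/mol, beside a reaction energy of -17.6 kcal/mol in electronic energy between the separate, relaxed molecules of the two sides at B3LYP/def2-SVP//B3LYP-D3(BJ)/def2-SVP in the gas phase. On the part of that term, at B3LYP-D3(BJ)/def2-SVP, in electronic energy, the D3(BJ) dispersion term lowers the barrier, counted from the separated molecules, by 5.5 kcal/mol.

The remaining level differs in both functional and basis set. Here the computed values are a barrier in electronic energy above the separated molecules at M06-2X/def2-TZVP//B3LYP-D3(BJ)/def2-SVP in the gas phase that comes to 7.7 kcal/mol and a reaction energy of -24.7 kcal/mol in electronic energy between the separate, relaxed molecules of the two sides at M06-2X/def2-TZVP//B3LYP-D3(BJ)/def2-SVP in the gas phase. Against the level of the geometry, in electronic energy in the gas phase, the change from B3LYP-D3(BJ)/def2-SVP to M06-2X/def2-TZVP//B3LYP-D3(BJ)/def2-SVP raises the barrier, counted from the separated molecules, by 6.6 kcal/mol.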